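Made and broken in `CC(C)[C@@H:3](C)[CH2:8][O:4][CH:9]=[O:5]>>CC(C)[C:3](C)=[CH2:8].[O:4]=[CH:9][OH:5]` are three bonds: H3-O5 forms, H3-C3 breaks and C8-O4 breaks.

The step drawn here, read from left to right, is an ester pyrolysis (syn elimination of an acid from a carboxylic or carbonic ester).

What is the molecule on the left? `CC(C)[C@@H:3](C)[CH2:8][O:4][CH:9]=[O:5]` is a formate ester. C9 carries one hydrogen, a double bond to O5 and a single bond to O4, and O4 links it to the methylene carbon C8. C8 is bonded to C3, a stereocentre that carries H3, a methyl group and an isopropyl group.

What stands on the right? Two molecules: the alkene `[CH2:8]=[C:3](C)C(C)C` and formic acid, `[O:4]=[CH:9][OH:5]`. In the alkene, C3-C8 rises to a double bond, with C8 now a methylene end and C3 no longer a stereocentre. In the acid, O4-C9 rises to a double bond and C9-O5 drops to a single bond.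

What shape do the reacting atoms take? At the transition state, C3, H3, O5, C9, O4 and C8 form a ring of six atoms.

By reaction energy is meant the difference between the separate, relaxed molecules of the two sides; both levels are run on one set of geometries, from B3LYP-D3(BJ)/def2-SVP; the comparison is of electronic energies in the gas phase.

From B3LYP/def2-SVP to B3LYP-D3(BJ)/def2-SVP this step's reaction energy goes from 13.3 kcal/mol to 18.1 kcal/mol; that is a shift of +4.8 kcal/mol.

Within the class, over 220 counted steps, the median shift is +4.8 kcal/mol, with eight of ten between +3.9 kcal/mol and +6.5 kcal/mol; this step, one of those counted, lies inside that span.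

As to a further step of the class, add 4.8 kcal/mol to its reaction energy at B3LYP/def2-SVP to estimate the one at B3LYP-D3(BJ)/def2-SVP, give or take 1.7 kcal/mol, that span's farthest reach from its median; the margin tells how well the one level can stand in for the other in this class, not how accurate either is.

Worked on this step, 13.3 kcal/mol plus 4.8 kcal/mol makes 18.1 kcal/mol: the value at B3LYP-D3(BJ)/def2-SVP, to the tenth.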